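The 4-pyridyl member: `c1cc([C@@H:9]([O:1][CH:6]=[CH2:4])[CH:3]=[CH2:5])ccn1>>c1cc(/[CH:9]=[CH:3]/[CH2:5][CH2:4][CH:6]=[O:1])ccn1`. The benzyl member: `c1ccc(C[C@@H:9]([O:1][CH:6]=[CH2:4])[CH:3]=[CH2:5])cc1>>c1ccc(C/[CH:9]=[CH:3]/[CH2:5][CH2:4][CH:6]=[O:1])cc1`.

The two reactions shown share their class: either one, taken from left to right as drawn, is a Claisen-type [3,3]-sigmatropic rearrangement of an allyl vinyl or allyl aryl ether, sulfide or amine.

Same in both: one molecule on the left-hand side, one on the right-hand side, and every bond change falls on six labelled atoms. On the left-hand side these make an unbranched run, C4, C6, O1, C9, C3, C5: an ether with O1 between C6 and C9, a double bond C4-C6 at one end of the run and a double bond C3-C5 at the other. On the right-hand side stands an open-chain aldehyde: O1 is the carbonyl oxygen on C6, and the carbon chain runs on through C4, C5 and C3 to C9. Now the bonds, told once for both. C4-C5 forms, a new carbon-carbon bond between the two end atoms of the run. O1-C9 breaks. C6-O1 rises to a double bond, and C9-C3 rises to a double bond. C4-C6 drops to a single bond, and C3-C5 drops to a single bond. The one changed group stands on C9, an atom whose bonds change, on both sides. In the 4-pyridyl member it is the 4-pyridyl group, its ring bonded directly to C9 through the ring carbon opposite the nitrogen. In the benzyl member it is the benzyl group: a methylene carbon bonded to C9, with the phenyl ring on that methylene carbon.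

Reactants and products keep the structures optimised at B3LYP-D3(BJ)/def2-SVP, at whichever level their energy is computed; which member has the lower, that is the more negative, reaction energy is said only for differences above 1.0 kcal/mol; a reaction energy is, for both members, the difference between the reactant and the product, each at its lowest located minimum, left-hand side subtracted from right-hand side; only the level changes; the reaction energies stay electronic and in the gas phase.

The reaction energies at B3LYP-D3(BJ)/def2-SVP are -21.1 kcal/mol (the 4-pyridyl member) and -16.2 kcal/mol (the benzyl member); the two differ by 4.9 kcal/mol, with the 4-pyridyl member the lower.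

At ωB97M-V/def2-TZVP the reaction energy of the 4-pyridyl member is -19.8 kcal/mol and that of the benzyl member -15.3 kcal/mol; the two differ by 4.5 kcal/mol, with the 4-pyridyl member the lower.

The benzyl member's reaction energy less the 4-pyridyl member's equals the energy of an exchange on paper, in which the benzyl member's reaction runs forwards and the 4-pyridyl member's backwards.

The step from B3LYP-D3(BJ)/def2-SVP to ωB97M-V/def2-TZVP changes the reaction energy of the 4-pyridyl member by +1.3 kcal/mol and that of the benzyl member by +0.9 kcal/mol: the difference goes from +4.9 kcal/mol to +4.5 kcal/mol, a change of 0.4 kcal/mol.

Within the class (1,459 counted pairs from 1,490 reactions), this change of level shifts a reaction energy by 1.1 kcal/mol and the difference within a pair by 0.7 kcal/mol, median sizes; in eight pairs out of ten the difference changes by at most 1.5 kcal/mol; a lower member can be named at B3LYP-D3(BJ)/def2-SVP in 1,071 pairs: at ωB97M-V/def2-TZVP the same member is lower in 929, the other in 1, and the call is too close in 141; that count includes this pair.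

Looking ahead to the next pair of this class, carry the difference at B3LYP-D3(BJ)/def2-SVP over unchanged; eight times out of ten the difference at ωB97M-V/def2-TZVP lies within 1.5 kcal/mol of that; of the 1,071 ranked pairs the ranking survives in 929; the 0.7 kcal/mol of a difference compares with 1.1 kcal/mol for a reaction energy on its own: larger, though not double; the counts compare one setting with the other and give no verdict on either level.

Held against that rule, this pair's difference changes by 0.4 kcal/mol, within the rule's 1.5 kcal/mol; and the 4-pyridyl member keeps the lower reaction energy from B3LYP-D3(BJ)/def2-SVP to ωB97M-V/def2-TZVP.

How often such an estimate holds was counted on some computed cases of the class; for further cases it may hold less often.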